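The forecaster could see the two drawn structures, the list of bonds that change, and the method and medium of the calculation; it could see no energy, no length and no bond order. The reactant `Cn1[cH:2][n:4][c:8]([CH3:3])[cH:6]1` is a five-membered ring with two nitrogen atoms, one of them carrying a methyl group, and with a second methyl group, C3, attached to the ring carbon C8. The neighbour of C8 in the ring is N4, which bears no hydrogen. In the product `C[N+]1=[CH:2][NH:4][C:8](=[CH2:3])[CH-:6]1` the former H3 stands on N4, C3 is an exocyclic methylene carbon, the methylated nitrogen is drawn with a positive formal charge and C6 with a negative one. Two bonds are therefore exchanged in the drawing. C3-H3 breaks. N4-H3 forms. C3 and N4 are both bonded to C8, so the reacting atoms C3, H3, N4 and C8 close a ring of four at the transition state.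

The forecaster reasoned that a hydrogen bridging two atoms separated by a single carbon would be forced into a very acute angle with poor orbital overlap. It expected such an uncatalysed shift to be among the costliest unimolecular hydrogen transfers. The forecaster argued that the product would give up the cyclic conjugation of the reactant and would carry separated formal charges. The forecaster held that the methyl group on nitrogen and the exocyclic double bond would compensate only weakly. The product was therefore expected to lie high above the reactant, and the transition state was expected to resemble the product. From that position the forecaster inferred that the carbon-hydrogen bond should be stretched and that the hydrogen should already stand somewhat closer to nitrogen than to carbon. The forecaster reasoned that the barrier should combine the intrinsic cost of the four-membered array with the cost of the product.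

The geometry of the path comes first. The calculation starts from C3-H3 measuring 1.10 Å at the reactant end of the path and ends with N4-H3 measuring 1.01 Å at the product end of the path. At the saddle point it gives 1.18 Å for N4-H3 and 1.80 Å for C3-H3 at the transition state. How far each bond has changed needs a definition: charges are IAO charges and bond orders are Wiberg bond orders in the IAO basis, at B3LYP-D3(BJ)/def2-SVP. By this count the calculation finds N4-H3 with a bond order of 0.58 at the transition state and C3-H3 with a bond order of 0.30. In terms of progress, N4-H3 has covered 64% of the way to its product bond order, and C3-H3 has covered 68% of the way to its product bond order. As for the sequence, along the path C3-H3 and N4-H3 change together, and along the path the bonds change in one stage. The charges show where the electrons stand during the transfer. The calculation assigns C3 with a charge of -0.39 e at the reactant end of the path and H3 with a charge of 0.14 e. At the saddle point it assigns C3 with a charge of -0.67 e at the transition state and H3 with a charge of 0.26 e.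

The energies need their convention: what follows is electronic energy at M06-2X/def2-TZVP on geometries from B3LYP-D3(BJ)/def2-SVP in the gas phase wherever nothing else is named, with each barrier counted from the minimum at the reactant end of the path. For the product the calculation gives a reaction energy of 49.8 kcal/mol in electronic energy between the minima at the two ends of the path at M06-2X/def2-TZVP//B3LYP-D3(BJ)/def2-SVP in the gas phase. For the climb to the saddle point it gives a barrier of 82.6 kcal/mol in electronic energy above the minimum at the reactant end of the path at M06-2X/def2-TZVP//B3LYP-D3(BJ)/def2-SVP in the gas phase.

The guesses can now be taken one by one. On the position of the saddle point, the blind forecast that the transition state would be late holds: the saddle point is late. For the forming bond, the blind forecast of 1.32 Å for N4-H3 at the transition state came out 0.14 Å too long, which counts as a hit. For the breaking bond, the forecast of 1.42 Å for C3-H3 came out 0.38 Å too short. On the height of the climb, the blind forecast of 78.0 kcal/mol for the barrier in electronic energy above the minimum at the reactant end of the path at M06-2X/def2-TZVP//B3LYP-D3(BJ)/def2-SVP in the gas phase came out 4.6 kcal/mol too low.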